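Groups first. In the reactant `CO/[CH:5]=[CH:8]\[CH2:4][O:6][C:3](C(F)(F)F)=[NH:7]`, a methoxy group sits on C5, and C5 carries a double bond to C8. C8 is bonded to the methylene carbon C4, which holds O6. On the other side of O6 is C3, with a trifluoromethyl group on it and a double bond to N7, an imine nitrogen with one hydrogen. The product is `CO[C@@H:5]([CH:8]=[CH2:4])[NH:7][C:3](C(F)(F)F)=[O:6]`. As drawn, from left to right, this step is a [3,3]-sigmatropic rearrangement of an allylic imidate to an amide (the Overman type).

Now the bonds. N7-C5 forms and joins the two ends of the chain. O6-C4 breaks. At C3, C3-O6 rises to a double bond and N7-C3 drops to a single bond. C3 is the carbonyl carbon of the amide in the product, and N7 is its nitrogen. Along the carbon chain, C4-C8 rises to a double bond and C8-C5 drops to a single bond. C4 is the terminal carbon of a vinyl group in the product. That vinyl group sits on C5, which also holds the methoxy group, N7 and one hydrogen: four different groups, and the drawing gives C5 a defined configuration.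

All barriers rest on electronic energies from B3LYP-D3(BJ)/def2-SVP; a barrier is counted from the reactant at its lowest located minimum; nothing was optimised in a solvent model: the gas-phase geometries are kept, and the energy in such a model is computed on them as they are. For this step a barrier of 24.0 kcal/mol in the gas phase stands beside one of 21.1 kcal/mol in a conductor-like polarizable continuum model of acetonitrile; that makes a shift of -2.9 kcal/mol. Looking at all 395 counted steps of this class, the shifts centre on a median of -1.9 kcal/mol, with eight of ten inside -3.3 kcal/mol to -0.4 kcal/mol; this step belongs to those counted and lies within that span. For a further step that belongs to this class, its barrier in the gas phase less 1.9 kcal/mol stands for the one in the conductor-like model of acetonitrile, plus or minus 1.5 kcal/mol, the farthest that the span runs from its median; such a margin leaves the continuum model's own error aside; more than half of the median shift is margin here (1.5 kcal/mol of 1.9 kcal/mol): the direction carries to a further step, the size much less so. For the step at hand, 24.0 kcal/mol less 1.9 kcal/mol gives 22.1 kcal/mol; the barrier computed in the conductor-like model of acetonitrile is 21.1 kcal/mol; the two lie 1.0 kcal/mol apart, inside the margin; had nothing been taken off, 2.9 kcal/mol would lie between the two.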